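Six reacting atoms make up the ring in which the bonds change at the saddle point of `Cl[C:8]1=[CH:2][CH:5]=[CH:9]C1.FC[CH:6]=[O:7]>>FC[C@@H:6]1[C@@:8]2(Cl)C[C@H:9]([CH:5]=[CH:2]2)[O:7]1`: C8, C2, C5, C9, O7 and C6, and the shape of this transition state is endo. The diene `Cl[C:8]1=[CH:2][CH:5]=[CH:9]C1` is a five-membered ring in which C8 carries the chlorine. C8-C2 and C5-C9 are drawn as double bonds, with C2-C5 drawn as the single bond between them, and a methylene group links C9 back to C8. In the heterodienophile `[O:7]=[CH:6]CF`, C6 carries the fluoromethyl group and is doubly bonded to O7. C8-C6 forms and C9-O7 forms, two new bonds. C8-C2 drops to a single bond, C5-C9 drops to a single bond and C6-O7 drops to a single bond, while C2-C5 rises to a double bond. The product `FC[C@H:6]1[O:7][C@H:9]2[CH:5]=[CH:2][C@:8]1(Cl)C2` keeps the chlorine on C8 and the methylene group between C8 and C9. The step drawn here, read from left to right, is a hetero-Diels-Alder reaction of a diene with a heterodienophile.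

These structures leave the energy open. The saddle point and the minima on both sides were optimised at B3LYP-D3(BJ)/def2-SVP, and every other level is a single point on those geometries. How high is the barrier at the geometry's own level? What does each of the other levels do to that number? Here the level is B3LYP-D3(BJ)/def2-SVP in the gas phase, energies are told in electronic energy and a barrier is measured from the separated molecules, save where something else is named.

The first comparison keeps the functional and changes the basis set. In electronic energy in the gas phase, the change from B3LYP-D3(BJ)/def2-SVP to B3LYP-D3(BJ)/def2-TZVP//B3LYP-D3(BJ)/def2-SVP raises the barrier, counted from the separated molecules, by 4.8 kcal/mol. The next level carries another functional on that same basis set. In electronic energy in the gas phase, the change from B3LYP-D3(BJ)/def2-SVP to PBE0-D3(BJ)/def2-TZVP//B3LYP-D3(BJ)/def2-SVP raises the barrier, counted from the separated molecules, by 1.1 kcal/mol. Two further levels stay on that basis set, each with a functional of its own. In electronic energy in the gas phase, the change from B3LYP-D3(BJ)/def2-SVP to ωB97X-D/def2-TZVP//B3LYP-D3(BJ)/def2-SVP raises the barrier, counted from the separated molecules, by 7.6 kcal/mol. In electronic energy in the gas phase, the change from B3LYP-D3(BJ)/def2-SVP to ωB97M-V/def2-TZVP//B3LYP-D3(BJ)/def2-SVP raises the barrier, counted from the separated molecules, by 4.1 kcal/mol. The last level has both a functional and a basis set of its own. In electronic energy in the gas phase, the change from B3LYP-D3(BJ)/def2-SVP to M06-2X/6-311+G(d,p)//B3LYP-D3(BJ)/def2-SVP raises the barrier, counted from the separated molecules, by 2.9 kcal/mol.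

What are the barriers themselves? The geometry's own level yields a barrier that comes to 13.8 kcal/mol above the separated molecules, in electronic energy at B3LYP-D3(BJ)/def2-SVP in the gas phase. The first single point brings a barrier that comes to 18.6 kcal/mol above the separated molecules, in electronic energy at B3LYP-D3(BJ)/def2-TZVP//B3LYP-D3(BJ)/def2-SVP in the gas phase. Next stands a barrier that comes to 14.9 kcal/mol above the separated molecules, in electronic energy at PBE0-D3(BJ)/def2-TZVP//B3LYP-D3(BJ)/def2-SVP in the gas phase. The following level gives a barrier that comes to 21.4 kcal/mol above the separated molecules, in electronic energy at ωB97X-D/def2-TZVP//B3LYP-D3(BJ)/def2-SVP in the gas phase. Then comes a barrier that comes to 17.9 kcal/mol above the separated molecules, in electronic energy at ωB97M-V/def2-TZVP//B3LYP-D3(BJ)/def2-SVP in the gas phase. The series closes with a barrier that comes to 16.7 kcal/mol above the separated molecules, in electronic energy at M06-2X/6-311+G(d,p)//B3LYP-D3(BJ)/def2-SVP in the gas phase.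

What separates the two sides of the reaction at these levels? The geometry's own level yields a reaction energy that comes to -12.7 kcal/mol between the separate, relaxed molecules of the two sides, in electronic energy at B3LYP-D3(BJ)/def2-SVP in the gas phase. The first single point brings a reaction energy that comes to -5.1 kcal/mol between the separate, relaxed molecules of the two sides, in electronic energy at B3LYP-D3(BJ)/def2-TZVP//B3LYP-D3(BJ)/def2-SVP in the gas phase. Next stands a reaction energy that comes to -14.6 kcal/mol between the separate, relaxed molecules of the two sides, in electronic energy at PBE0-D3(BJ)/def2-TZVP//B3LYP-D3(BJ)/def2-SVP in the gas phase. The following level gives a reaction energy that comes to -9.8 kcal/mol between the separate, relaxed molecules of the two sides, in electronic energy at ωB97X-D/def2-TZVP//B3LYP-D3(BJ)/def2-SVP in the gas phase. Then comes a reaction energy that comes to -14.0 kcal/mol between the separate, relaxed molecules of the two sides, in electronic energy at ωB97M-V/def2-TZVP//B3LYP-D3(BJ)/def2-SVP in the gas phase. The series closes with a reaction energy that comes to -14.8 kcal/mol between the separate, relaxed molecules of the two sides, in electronic energy at M06-2X/6-311+G(d,p)//B3LYP-D3(BJ)/def2-SVP in the gas phase.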